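Take the reaction as drawn, `C[C@@:2]1(c2ccccc2Cl)[CH2:1][CH:9]=[N:8]1>>C/[C:2](c1ccccc1Cl)=[N:8]/[CH:9]=[CH2:1]`, and start with what sits on the reacting atoms. C2 carries a methyl group and a phenyl ring with a chlorine on its ortho carbon, and it is bonded to C1 and to N8 in a ring of four atoms. C1 is a methylene carbon between C2 and C9. C9 carries one hydrogen and is drawn double to N8, and N8 bears no substituent of its own.

What has to change? Compare the two sides of the arrow, atom by atom. C1-C2 breaks. C1-C9 rises to a double bond and N8-C2 rises to a double bond, while C9-N8 drops to a single bond. On the right you see an open chain running through C2, N8, C9 and C1, with the methylene end now free. As drawn, from left to right, this step is a four-electron ring opening of a 1-azetine.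

Two questions are open for you now. What does this step cost, and how far does the number differ from one level to the next? The saddle point and the minima on both sides were optimised at B3LYP-D3(BJ)/def2-SVP in the gas phase, and every other level you meet today is a single point on those geometries. For all that comes, energies are given in electronic energy at B3LYP-D3(BJ)/def2-SVP in the gas phase and a barrier is counted from the reactant at its lowest located minimum, unless something else is named.

How high is the saddle point at the geometry's own level? The calculation gives a barrier of 33.8 kcal/mol at B3LYP-D3(BJ)/def2-SVP in the gas phase, in electronic energy, above the reactant at its lowest located minimum. And the product? It comes with a reaction energy of -8.4 kcal/mol at B3LYP-D3(BJ)/def2-SVP in the gas phase, in electronic energy, between the reactant and the product, each at its lowest located minimum.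

Now keep the functional and change the basis set, and you reach B3LYP-D3(BJ)/def2-TZVP. Here you find a barrier of 32.1 kcal/mol at B3LYP-D3(BJ)/def2-TZVP//B3LYP-D3(BJ)/def2-SVP in the gas phase, in electronic energy, above the reactant at its lowest located minimum. The product side comes with a reaction energy of -11.1 kcal/mol at B3LYP-D3(BJ)/def2-TZVP//B3LYP-D3(BJ)/def2-SVP in the gas phase, in electronic energy, between the reactant and the product, each at its lowest located minimum. How far is that barrier from the reference? With B3LYP-D3(BJ)/def2-SVP as the reference, B3LYP-D3(BJ)/def2-TZVP//B3LYP-D3(BJ)/def2-SVP gives a barrier, counted from the reactant at its lowest located minimum, that is 1.7 kcal/mol lower, in electronic energy in the gas phase.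

Next, take another functional with that same basis set, M06-2X/def2-TZVP. This single point delivers a barrier of 37.6 kcal/mol at M06-2X/def2-TZVP//B3LYP-D3(BJ)/def2-SVP in the gas phase, in electronic energy, above the reactant at its lowest located minimum. For the product you get a reaction energy of -5.4 kcal/mol at M06-2X/def2-TZVP//B3LYP-D3(BJ)/def2-SVP in the gas phase, in electronic energy, between the reactant and the product, each at its lowest located minimum. And the distance from the reference? With B3LYP-D3(BJ)/def2-SVP as the reference, M06-2X/def2-TZVP//B3LYP-D3(BJ)/def2-SVP gives a barrier, counted from the reactant at its lowest located minimum, that is 3.8 kcal/mol higher, in electronic energy in the gas phase.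

The remaining level brings its own functional and its own basis set, ωB97X-D/6-311+G(d,p). On the same geometries you now read a barrier of 38.9 kcal/mol at ωB97X-D/6-311+G(d,p)//B3LYP-D3(BJ)/def2-SVP in the gas phase, in electronic energy, above the reactant at its lowest located minimum. The product comes with a reaction energy of -3.8 kcal/mol at ωB97X-D/6-311+G(d,p)//B3LYP-D3(BJ)/def2-SVP in the gas phase, in electronic energy, between the reactant and the product, each at its lowest located minimum. What is the shift this time? With B3LYP-D3(BJ)/def2-SVP as the reference, ωB97X-D/6-311+G(d,p)//B3LYP-D3(BJ)/def2-SVP gives a barrier, counted from the reactant at its lowest located minimum, that is 5.1 kcal/mol higher, in electronic energy in the gas phase.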